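`C[C:5](C)=[S+:7][O-:9].FC(F)(F)C[C:8]#[CH:6]`

What does replacing the trifluoromethyl group by the methoxycarbonyloxy group on the alkyne partner do to the barrier and the transition state of this ring closure?

The ring in which the bonds change has five atoms, C5, S7, O9, C6 and C8, as drawn for the trifluoromethyl member: `C[C:5](C)=[S+:7][O-:9].FC(F)(F)C[C:8]#[CH:6]>>C[C:5]1(C)[S:7][O:9][CH:6]=[C:8]1CC(F)(F)F`. The sulfur partner `C[C:5](C)=[S+:7][O-:9]` stands in both reactions, with C5 double-bonded to a positively charged S7 that carries a negatively charged O9. In the alkyne, C8 is triple-bonded to C6, and C6 carries a hydrogen. Two new bonds close the ring: C5-C8 joins the carbon end of the sulfur partner to C8, and O9-C6 joins its oxygen end to C6. C5-S7 drops to a single bond, and C8-C6 is drawn double in the product.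

The one change lies on the methylene carbon attached to C8, as the methoxycarbonyloxy member shows: `C[C:5](C)=[S+:7][O-:9].COC(=O)OC[C:8]#[CH:6]>>COC(=O)OC[C:8]1=[CH:6][O:9][S:7][C:5]1(C)C`. The varied group is therefore one atom removed from C8 and gains or loses no bond itself. Two questions are open. Which way does the barrier go, and by how much? Do the two new bonds stand differently at the saddle point?

Unless something else is named, barriers are counted from the separated molecules and given in electronic energy, in the gas phase, at ωB97M-V/def2-TZVP//B3LYP-D3(BJ)/def2-SVP. In the calculation, from the trifluoromethyl member to the methoxycarbonyloxy member the barrier in electronic energy above the separated molecules at ωB97M-V/def2-TZVP//B3LYP-D3(BJ)/def2-SVP in the gas phase goes down by 2.0 kcal/mol, from 24.6 kcal/mol to 22.6 kcal/mol.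

Now the saddle points, member by member. The bond orders are of Wiberg's kind, in the IAO basis, at B3LYP-D3(BJ)/def2-SVP. The bond to ask about is C5-C8, which ends on the carbon next to the varied methylene. Does it stand apart from O9-C6 in the trifluoromethyl member? In the optimised structure, O9-C6 and C5-C8 are about equally far along at the transition state of the trifluoromethyl member. And with the other group in place? Here, at the transition state of the methoxycarbonyloxy member, O9-C6 and C5-C8 are about equally far along.

Where on the path does the saddle point lie? The transition state is early in both members. How far has each bond come, and how evenly do the two change? The two members are about the same in the mean share of their change in bond order that the two forming bonds have made, the share of its change in bond order that C5-C8 has made, the share of its change in bond order that O9-C6 has made and the synchronicity, all at the transition state.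

Where does the step end? Each member ends in the drawn five-membered ring, and the calculation finds that the reaction energy in electronic energy between the separate, relaxed molecules of the two sides at ωB97M-V/def2-TZVP//B3LYP-D3(BJ)/def2-SVP in the gas phase for the trifluoromethyl member, -47.6 kcal/mol, is higher than that for the methoxycarbonyloxy member, -51.1 kcal/mol.

How far does the effect on the barrier hang on the level of theory? As computed, the barrier in electronic energy above the separated molecules at B3LYP-D3(BJ)/def2-SVP in the gas phase for the trifluoromethyl member, 14.7 kcal/mol, is higher than that for the methoxycarbonyloxy member, 12.0 kcal/mol.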